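Note to self, the step as drawn: `C[CH:2]=[C:1]=O.FC(F)[CH:7]=[O:5]>>C[C@@H:2]1[C:1](=O)[O:5][C@@H:7]1C(F)F`. A methyl group sits on C2 and a difluoromethyl group on C7, and each of these two carbons also carries one hydrogen. C1 is the central carbon of the ketene, and O5 is the oxygen of the aldehyde. As drawn, from left to right, this step is a [2+2] cycloaddition of a ketene with a carbonyl compound to a beta-lactone.

The left side has two molecules. `C[CH:2]=[C:1]=O` is methylketene, with C2 and C1 joined by a double bond. `[O:5]=[CH:7]C(F)F` is difluoroacetaldehyde, with C7 and O5 joined by a double bond. The right side has one molecule, `C[C@@H:2]1[C:1](=O)[O:5][C@@H:7]1C(F)F`, a lactone with a four-membered ring. Two bonds form: C2-C7 joins the methyl-bearing ketene carbon to the aldehyde carbon, and C1-O5 joins the central ketene carbon to the aldehyde oxygen. Gone are the two double bonds: C2-C1 drops to a single bond, and C7-O5 drops to a single bond. C1 is now the carbonyl carbon of the lactone, and the product is drawn with a defined configuration at both C2 and C7.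

The class is one in which two molecules become one; everything here is at B3LYP-D3(BJ)/def2-SVP in the gas phase, the geometries and harmonic frequencies too; the two reaction energies told here are taken between the separate, relaxed molecules of the two sides, as the product side's energy less the reactant side's; 298.15 K, every species an ideal gas at 1 atm. For this step the calculation gives a reaction energy of -39.1 kcal/mol in electronic energy and of -20.3 kcal/mol in free energy: its correction is +18.8 kcal/mol. +15.0 kcal/mol is the entropy term by itself: two freely moving molecules have become one, which trades translation and rotation for vibration; the remaining +3.8 kcal/mol of the correction comes from zero-point energy and thermal enthalpy. Leaving the class aside and counting all 22,021 computed steps in which two molecules become one, none larger than 28 non-hydrogen atoms, the median of the corrections is +18.1 kcal/mol and four in five fall between +16.1 kcal/mol and +19.7 kcal/mol; for a similar step of a class not counted here: add 18.1 kcal/mol to its electronic reaction energy; margin 2.0 kcal/mol. That count is mostly of cycloadditions, though, and a whole class of any kind can lie outside its margin, often at about 15 kcal/mol. Counting this class alone, 383 steps give a median correction of +18.2 kcal/mol, four in five between +17.1 kcal/mol and +19.0 kcal/mol; this step's own correction lies inside that range. The class's rule gives a further step's reaction energy in free energy as its electronic reaction energy plus 18.2 kcal/mol, give or take 1.1 kcal/mol, that range's farthest reach from its median; the two margins come from how far the corrections scatter; the error of the level itself is in neither. Worked on this step, the rule by the count of molecules gives -21.0 kcal/mol; computed: -20.3 kcal/mol; 0.7 kcal/mol apart, inside the count's margin of 2.0 kcal/mol. The class's rule, worked likewise: -39.1 kcal/mol plus 18.2 kcal/mol gives -20.9 kcal/mol, 0.6 kcal/mol from the computed -20.3 kcal/mol, inside the class's margin of 1.1 kcal/mol; the nearer estimate is the class's.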